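`N[CH:7]([C-:4]=[NH2+:2])[C:9](=O)O`

Start with the bonds, and name them by their labels. C9-C4 forms and C9-C7 breaks. That is the heart of the matter: the carboxylic acid carbon C9 leaves one carbon and ends up on its neighbour. Here is the whole reaction with its labels: `N[CH:7]([C-:4]=[NH2+:2])[C:9](=O)O>>N/[CH:7]=[C:4](/[C:9](=O)O)[NH2:2]`.

Now look at the reactant, `N[CH:7]([C-:4]=[NH2+:2])[C:9](=O)O`. What is bonded to what? C7 carries a hydrogen, an amino group, the acid carbon C9 and the carbon C4. C4 is drawn with a negative formal charge and a double bond to N2, and N2 carries the positive formal charge. In the product, `N/[CH:7]=[C:4](/[C:9](=O)O)[NH2:2]`, the acid group stands on C4, N2 is a plain amino nitrogen, and the formal charges are gone. N2-C4 drops to a single bond, and C7-C4 rises to a double bond.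

How many atoms take part in the shift itself? Three: C9, C7 and C4. C7 and C4 are already joined, so the migrating carbon closes a ring of three atoms with them at the transition state.

That leaves you with questions the drawing cannot settle. Where on the path does the transition state lie? How high is it? Do the bonds change in one go or in separate stages? And where does the energy stand once C9 has arrived on C4?

Two conventions are needed for what follows. For the energies, what follows is electronic energy at B3LYP-D3(BJ)/def2-SVP in the gas phase wherever nothing else is named, with each barrier counted from the minimum at the reactant end of the path. For the bonding, the bond orders are of Wiberg's kind, in the IAO basis.

Let us walk the path from the reactant end, and keep your eye on C9 and its two partners. What does the triangle look like at the start of the stretch? The calculation gives the following answer: 1% into the stretch of the path in which the bonds change, the electronic energy at B3LYP-D3(BJ)/def2-SVP in the gas phase stands at 8.3 kcal/mol above the minimum at the reactant end of the path; C9-C4 is 2.19 Å long (bond order 0.07), C9-C7 is 1.55 Å long (0.88).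

Next, look for the top of the hill. Where is it? According to the calculation, the transition state lies at 29% of the stretch of the path in which the bonds change. And what do the two bonds to C9 look like there? In the calculated path, 29% into the stretch of the path in which the bonds change, the electronic energy at B3LYP-D3(BJ)/def2-SVP in the gas phase stands at 22.0 kcal/mol above the minimum at the reactant end of the path; C9-C4 is 1.77 Å long (bond order 0.55), C9-C7 is 1.72 Å long (0.57).

You will want to know how each of the two bonds is placed on the path. The calculation finds that C9-C4 reaches half of its change at 29% of the stretch of the path in which the bonds change, and that C9-C7 reaches half of its change at 33% of that stretch. How does the saddle point rate by bond progress? Here judged by how far the bond changes have come, the transition state is central. As for the number of stages, along the path the bonds change in one stage.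

Now the height. The calculation gives a 22.0 kcal/mol barrier in electronic energy above the minimum at the reactant end of the path at B3LYP-D3(BJ)/def2-SVP in the gas phase. Single-point energies on the same geometries give a 24.7 kcal/mol barrier in electronic energy above the minimum at the reactant end of the path at ωB97M-V/def2-TZVP//B3LYP-D3(BJ)/def2-SVP in the gas phase.

One thing remains: the far end of the stretch. Look once again at C9, now with C4 as its partner and C7 as the carbon it has left. What are the distances, the bond orders and the energy there? The calculation shows that 99% into the stretch of the path in which the bonds change, the electronic energy at B3LYP-D3(BJ)/def2-SVP in the gas phase stands at -18.4 kcal/mol above the minimum at the reactant end of the path; C9-C4 is 1.47 Å long (bond order 1.00), C9-C7 is 2.28 Å long (0.06).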